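Start with what sits on the reacting atoms in `C=C[C:3]#[N+:8][O-:6].C/[N:2]=[CH:9]/CCC#N>>C=C[C:3]1=[N:8][O:6][C@H:9](CCC#N)[N:2]1C`. The nitrile oxide carries a vinyl group on C3; C3 is triple-bonded to N8, and N8 is bonded to O6, with a formal plus charge on N8 and a formal minus charge on O6. The imine has a methyl group on N2, and its partner across the double bond, C9, carries one hydrogen and a two-carbon chain that ends in a cyano group. The step drawn here, read from left to right, is a 1,3-dipolar cycloaddition of a nitrile oxide to an imine.

The two molecules on the left become one molecule on the right, a ring of five atoms: one oxygen, two nitrogens and two carbons, running C3, N2, C9, O6, N8. Two bonds form, C3-N2 and O6-C9. No bond breaks outright. N2-C9 drops to a single bond, and C3-N8, triple on the left, is a double bond in the ring. The product carries no formal charges. N2 is now bonded to three carbons. C9 now holds four different groups, O6, N2, the hydrogen and the cyano-ended chain, and is drawn as a single stereocentre of defined hand.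

The geometries come from B3LYP-D3(BJ)/def2-SVP and stay the same at both levels; electronic energies in the gas phase are used throughout; each reaction energy is taken between the separate, relaxed molecules of the two sides. For this step the calculation gives a reaction energy of -38.9 kcal/mol at B3LYP-D3(BJ)/def2-SVP and of -45.3 kcal/mol at ωB97M-V/def2-TZVP; that is a shift of -6.4 kcal/mol. For this class (74 counted steps), the median shift is -4.7 kcal/mol and eight of ten fall between -6.1 kcal/mol and -3.9 kcal/mol; this step is among those counted and lies under that span. With a further step of this class in hand, the reaction energy at ωB97M-V/def2-TZVP is estimated as the one at B3LYP-D3(BJ)/def2-SVP less 4.7 kcal/mol, with a margin of 1.4 kcal/mol, as far as that span reaches from the median; such a margin covers the move from one level to the other and says nothing of the error left at the second. Applied to this step, the rule turns -38.9 kcal/mol into -43.6 kcal/mol (less 4.7 kcal/mol); the value computed at ωB97M-V/def2-TZVP is -45.3 kcal/mol, 1.7 kcal/mol away, outside the margin.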